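At the reactant end of the path nothing has moved yet, and the molecule is the ether on the left of this reaction: `Clc1cccc([C:9]([O:2][CH2:5][C:7]#[CH:3])=[CH2:1])c1>>Clc1cccc([C:9](=[O:2])[CH2:1][CH:3]=[C:7]=[CH2:5])c1`. The step drawn here, read from left to right, is a propargyl Claisen-type [3,3]-sigmatropic rearrangement to an allene.

Take the left side atom by atom. O2 holds two carbon arms. In the first arm, O2 is bonded to C9, and C9 carries a double bond to C1, a terminal methylene end with two hydrogens. This arm is an enol ether. C9 also bears an aromatic ring, a benzene ring with a chlorine at the meta position. In the second arm, the propargyl one, O2 is bonded to the methylene carbon C5, C5 is bonded to C7, and C7 carries a triple bond to C3. C3 is the alkyne end and holds one hydrogen, while C7 holds none. Apart from hydrogen, C1, C3 and C5 carry no substituent of their own. The one group on the reacting carbons beyond the chain itself is the chlorophenyl ring on C9.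

Read as a line, the reacting atoms run C1, C9, O2, C5, C7, C3, and the two ends of that line are unbonded in the reactant. Comparing the two sides of the reaction shows what has to happen. C1-C3 forms, joining the two ends, and O2-C5 breaks, cutting the propargyl arm away from the oxygen. One bond forms and one breaks, and the drawn bonds along the line shift with them. C9-O2 rises to a double bond, C1-C9 drops to a single bond, C5-C7 rises to a double bond, and the triple bond C7-C3 becomes a double bond. No hydrogen changes its carbon.

The right side can now be read off. C9 is a ketone carbon with O2 as its carbonyl oxygen, and it keeps the chlorophenyl ring. C1 is a methylene carbon standing between C9 and C3. C3 keeps its one hydrogen and is double-bonded to C7, and C7 is double-bonded to C5, which is now a terminal methylene end. C3, C7 and C5 make up the allene. At the saddle point the six reacting atoms form a ring.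

Energies are electronic, at B3LYP-D3(BJ)/def2-SVP in the gas phase, counted from the minimum at the reactant end of the path; how far a bond has come means the share made of its change in Wiberg bond order between the path's two ends. The step has a barrier of 22.1 kcal/mol and a reaction energy of -29.5 kcal/mol. At the saddle point C1-C3 measures 2.06 Å (bond order 0.41) and O2-C5 measures 1.64 Å (bond order 0.66). There the two forming and breaking bonds have come 35% of their way on the mean; in its class, 206 steps computed alike, the median is 39% and eight of ten lie between 35% and 40%: this step lies at the lower edge of that span, within a point of its end. Of these steps the half with a reaction energy of -23.6 kcal/mol or under has its saddle points at a median of 38%, the other half at 40%: in this class the bonds have come less far at the saddle points of the more downhill steps; this step is of the more downhill half. Beside two other classes computed alike, from the most downhill on, each with its median reaction energy and the median of how far the bonds have come at its saddle points: 44 steps of the kind an uncatalysed four-centre hydrosilylation of a carbonyl group: -36.5 kcal/mol, 42%; this step's own class, 206 steps: -23.6 kcal/mol, 39%; 167 steps of the kind a [2+2] cycloreversion of a beta-lactone to a ketene and a carbonyl compound: +25.3 kcal/mol, 62%. Within 4 points of the median of this step's class: there lie eight of ten or more of its steps, and so much a next step of the class has to allow for; less far the more downhill that next step is.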